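How does `Clc1ccccc1[C:8]#[N+:5][O-:6].C[C:3]#[C:4]C=O>>C[c:3]1[c:8](-c2ccccc2Cl)[n:5][o:6][c:4]1C=O` go, bond by bond, and how high is the way over?

Let us start with what has to be made. Two bonds form, C8-C3 and O6-C4. Now take the partners one at a time. In `Clc1ccccc1[C:8]#[N+:5][O-:6]`, C8 carries the chlorinated benzene ring and is joined by a triple bond to N5, which holds the positive formal charge; O6 is bonded to N5 and holds the negative one. In `C[C:3]#[C:4]C=O`, C3 and C4 are joined by a triple bond; C3 carries the methyl group and C4 carries the aldehyde group. So C8 links to the carbon with the methyl group, and O6 links to the carbon with the aldehyde group. In the drawn product `C[c:3]1[c:8](-c2ccccc2Cl)[n:5][o:6][c:4]1C=O`, the atoms C3, C8, N5, O6 and C4 make up a ring of five atoms, and the chlorinated benzene ring stays on C8. The bonds C8-N5, N5-O6 and C3-C4 all lie inside that ring as drawn. Keep those five labels at hand, since everything that comes next is told by them.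

As drawn, from left to right, this step is a 1,3-dipolar cycloaddition of a nitrile oxide to an alkyne.

That much can be read from the drawing, and the rest needs the calculation. Here the level is B3LYP-D3(BJ)/def2-SVP in the gas phase, energies are told in electronic energy and a barrier is measured from the complex of the two partners, save where something else is named. The bond orders are of Wiberg's kind, in the IAO basis and the charges are IAO charges.

Take the path in order, from the reactant end onward, and begin by looking at C8 and C3, and at O6 and C4. 3% of the way along the stretch of the path in which the bonds change, the electronic energy at B3LYP-D3(BJ)/def2-SVP in the gas phase lies 14.6 kcal/mol above the complex of the two partners; C8-C3 measures 2.46 Å (bond order 0.09), O6-C4 measures 2.53 Å (0.06).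

Where does the transition state lie on the stretch? 25% of the stretch of the path in which the bonds change lies before the transition state.

How high does the path reach there? The calculation finds a barrier that comes to 19.4 kcal/mol above the complex of the two partners, in electronic energy at B3LYP-D3(BJ)/def2-SVP in the gas phase. Beside it stands a barrier that comes to 20.6 kcal/mol above the complex of the two partners, in electronic energy at ωB97M-V/def2-TZVP//B3LYP-D3(BJ)/def2-SVP in the gas phase.

Is this transition state early or late? Early or late is judged here by the bond orders: on average the two forming bonds have come 20% of their way at the transition state (early under 40%, late over 60%), which makes it early; the place on the way, in per cent of the stretch, is a second measure.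

Do C8-C3 and O6-C4 change together, or one after the other? Along the path C8-C3 changes before O6-C4.

At what point has each of them made half of its change? C8-C3 has made half of its change by 43% of the stretch of the path in which the bonds change, and O6-C4 has made half of its change by 59% of that stretch.

Along the path the bonds change in one stage.

Now read C8-C3 and O6-C4 once more, at the far side of the stretch. 96% of the way along the stretch of the path in which the bonds change, the electronic energy at B3LYP-D3(BJ)/def2-SVP in the gas phase lies 45.3 kcal/mol below the complex of the two partners; C8-C3 measures 1.48 Å (bond order 1.14), O6-C4 measures 1.50 Å (1.00).

The path goes on beyond the point at 96% of that stretch: the energy there is still 25.3 kcal/mol above the minimum at the product end of the path. The whole step comes with a -70.6 kcal/mol reaction energy between the minima at the two ends of the path, in electronic energy at B3LYP-D3(BJ)/def2-SVP in the gas phase.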